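How high is the barrier for this step, and how far does the number differ from level to level?

Let us begin with the bonds in `F[C:7]1=[C:3](F)[C:5](=[O:10])[C:9](=[O:6])[O:2]1>>[O+:6]#[C-:9].F[C:7](=[O:2])[C:3](F)=[C:5]=[O:10]`: O2-C9 and C9-C5 have to break, and the drawing shows no new bond between atoms that were apart. Now read the reactant slowly. In `[O:6]=[C:9]1[O:2][C:7](F)=[C:3](F)[C:5]1=[O:10]` the five ring atoms are O2, C7, C3, C5 and C9. One fluorine stands on C7 and the other on C3, O10 is the carbonyl oxygen on C5, and O6 is the carbonyl oxygen on C9. C9 is bonded to both O2 and C5, so breaking those two bonds sets C9 free with O6 as `[C-]#[O+]`. The remaining atoms form the open chain `[O:10]=[C:5]=[C:3](F)[C:7](=[O:2])F`. Both fluorines stay on their carbons. In that chain O2-C7 rises to a double bond, C3-C7 drops to a single bond and C5-C3 rises to a double bond, while in the freed carbon monoxide C9-O6 rises to a triple bond.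

The step drawn here, read from left to right, is a loss of carbon monoxide from a furan-2,3-dione to an alpha-oxoketene.

Three questions are open from here. How high does the saddle point stand above the reactant? What reaction energy lies between the two sides? And how far do these two numbers differ from one level to the next?

The saddle point and the minima on both sides were optimised at B3LYP-D3(BJ)/def2-SVP, and every other level in this answer is a single point on those geometries. To fix the convention, here the level is B3LYP-D3(BJ)/def2-SVP in the gas phase, energies are told in electronic energy and a barrier is measured from the reactant at its lowest located minimum, save where something else is named.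

For the step itself, the calculation finds a barrier that comes to 17.2 kcal/mol in electronic energy above the reactant at its lowest located minimum at B3LYP-D3(BJ)/def2-SVP in the gas phase. Between the two sides it places a 10.7 kcal/mol reaction energy in electronic energy between the separate, relaxed molecules of the two sides at B3LYP-D3(BJ)/def2-SVP in the gas phase.

Take PBE0-D3(BJ)/def2-SVP next, since its name differs from that of the geometry's own level in the functional alone. This single point gives a barrier that comes to 23.6 kcal/mol in electronic energy above the reactant at its lowest located minimum at PBE0-D3(BJ)/def2-SVP//B3LYP-D3(BJ)/def2-SVP in the gas phase. Across the step it places a 19.0 kcal/mol reaction energy in electronic energy between the separate, relaxed molecules of the two sides at PBE0-D3(BJ)/def2-SVP//B3LYP-D3(BJ)/def2-SVP in the gas phase. Set against B3LYP-D3(BJ)/def2-SVP, PBE0-D3(BJ)/def2-SVP//B3LYP-D3(BJ)/def2-SVP raises the barrier, counted from the reactant at its lowest located minimum, by 6.4 kcal/mol; both barriers are in electronic energy in the gas phase.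

Two levels remain, and each has a functional and a basis set of its own. Start with ωB97M-V/def2-TZVP, which yields a barrier that comes to 16.0 kcal/mol in electronic energy above the reactant at its lowest located minimum at ωB97M-V/def2-TZVP//B3LYP-D3(BJ)/def2-SVP in the gas phase. For the two sides of the step, the computed value is a 4.1 kcal/mol reaction energy in electronic energy between the separate, relaxed molecules of the two sides at ωB97M-V/def2-TZVP//B3LYP-D3(BJ)/def2-SVP in the gas phase. Set against B3LYP-D3(BJ)/def2-SVP, ωB97M-V/def2-TZVP//B3LYP-D3(BJ)/def2-SVP lowers the barrier, counted from the reactant at its lowest located minimum, by 1.2 kcal/mol; both barriers are in electronic energy in the gas phase.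

The last one to read is ωB97X-D/6-311+G(d,p), and there the saddle point stands at a barrier that comes to 16.9 kcal/mol in electronic energy above the reactant at its lowest located minimum at ωB97X-D/6-311+G(d,p)//B3LYP-D3(BJ)/def2-SVP in the gas phase. The two sides of the step are separated by a 5.3 kcal/mol reaction energy in electronic energy between the separate, relaxed molecules of the two sides at ωB97X-D/6-311+G(d,p)//B3LYP-D3(BJ)/def2-SVP in the gas phase. Set against B3LYP-D3(BJ)/def2-SVP, ωB97X-D/6-311+G(d,p)//B3LYP-D3(BJ)/def2-SVP moves the barrier, counted from the reactant at its lowest located minimum, by 0.3 kcal/mol: the two values count as about the same; both barriers are in electronic energy in the gas phase.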